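`c1ccc([CH:8]=[N+:7]=[N-:9])cc1.C[C:4]#[C:5]CO>>C[C:4]1=[C:5](CO)[C@H:8](c2ccccc2)[N:7]=[N:9]1`

`c1ccc([CH:8]=[N+:7]=[N-:9])cc1.CS[C:5]#[C:4]C>>CS[C:5]1=[C:4](C)[N:9]=[N:7][C@@H:8]1c1ccccc1`

One class holds both reactions shown: taken from left to right as drawn, either one is a 1,3-dipolar cycloaddition of a diazo compound to an alkyne.

The hydroxymethyl member and the methylthio member have the same diazo compound on the left-hand side: C8 carries a phenyl ring and a hydrogen and is double-bonded to N7, which bears a positive formal charge, and N7 is double-bonded to the terminal N9, which bears a negative one. The second molecule on that side is, in each member, an alkyne with a C5-C4 triple bond and a methyl group on C4. The right-hand side of each reaction holds one molecule, a five-membered ring of C8, N7, N9, C4 and C5 with no formal charges. Two bonds stand on the right-hand side that are absent from the left-hand side: C8-C5 and N9-C4. C8-N7 drops to a single bond, and C5-C4 is a double bond in the ring. Neither reaction loses the link between any two atoms. The one group that is changed is a hydroxymethyl group, joined through its methylene carbon, in the hydroxymethyl member, and a methylthio group, joined through its sulfur atom, in the methylthio member. On both sides of each reaction that group stands directly on C5, an atom whose bonds change; in the ring, C5 lies between C8 and C4.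

Structures are not part of the comparison: reactants and products are those optimised at B3LYP-D3(BJ)/def2-SVP for both levels; the reaction energies compared are electronic ones, for the gas phase; a difference of 1.0 kcal/mol or less is too close to call; above that, the lower reaction energy is the more negative or less positive one; both reaction energies are defined alike: the difference between the separate, relaxed molecules of the two sides, with the left-hand side subtracted.

At B3LYP/def2-SVP the reaction energy of the hydroxymethyl member is -42.3 kcal/mol and that of the methylthio member -41.0 kcal/mol, so that the hydroxymethyl member lies 1.3 kcal/mol lower.

At B3LYP-D3(BJ)/def2-SVP, -51.0 kcal/mol is computed as the reaction energy of the hydroxymethyl member, -51.6 kcal/mol as that of the methylthio member; the two differ by 0.6 kcal/mol: too close to call.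

Run the methylthio member's reaction forwards and the hydroxymethyl member's backwards, on paper: the energy of that exchange is the methylthio member's reaction energy less the hydroxymethyl member's.

Putting B3LYP-D3(BJ)/def2-SVP in place of B3LYP/def2-SVP shifts the hydroxymethyl member's reaction energy by -8.7 kcal/mol and the methylthio member's by -10.6 kcal/mol; that takes the difference from +1.3 kcal/mol to -0.6 kcal/mol: a change of 1.9 kcal/mol.

The count for this class covers 329 pairs built from 315 reactions: the median shift of a reaction energy is 6.8 kcal/mol in size, the median change of a difference 0.7 kcal/mol; eight in ten differences change by 1.7 kcal/mol or less; a lower member can be named at B3LYP/def2-SVP in 241 pairs: at B3LYP-D3(BJ)/def2-SVP the same member is lower in 218, the other in 5, and the call is too close in 18; that count includes this pair.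

On a further pair from this class, take the difference as it stands at B3LYP/def2-SVP and use that value at B3LYP-D3(BJ)/def2-SVP: eight pairs out of ten stay within 1.7 kcal/mol; the ranking is kept in 218 of 241 ranked pairs; one reaction energy alone shifts by 6.8 kcal/mol in the median, at least double the 0.7 kcal/mol of a difference; the counts compare one setting with the other and give no verdict on either level.

Held against that rule, this pair's difference changes by 1.9 kcal/mol, outside the rule's 1.7 kcal/mol; and a ranking is possible at B3LYP/def2-SVP (the hydroxymethyl member lower) but not at B3LYP-D3(BJ)/def2-SVP.

How often such an estimate holds was counted on some computed cases of the class; for further cases it may hold less often.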